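Which bonds between the labelled atoms have to be made and broken in `CCC/C(C)=[C:5]1\[CH2:8][C:3](=O)[O:4]1>>CCCC(C)=[C:5]=[O:4].O=[C:3]=[CH2:8]`, and what does each side of the step consist of? As drawn, from left to right, this step is a [2+2] cycloreversion of a 4-alkylidene beta-lactone to two ketenes. C8-C5 and C3-O4 are the two bonds that have to break, and they share no atom in the four-membered ring of C5, C8, C3 and O4. The bonds new on the product side are second bonds between atoms already joined: C8-C3 rises to a double bond, and O4-C5 rises to a double bond. In the reactant `CCC/C(C)=[C:5]1\[CH2:8][C:3](=O)[O:4]1`, C5 carries, outside the ring, a double bond to a carbon that bears a methyl group and a propyl group. C8 is a methylene group with its two hydrogens, C3 is a carbonyl carbon with its own oxygen outside the ring, and O4 is the ring oxygen of the ester group. The product side holds two molecules, both ketenes. In `CCCC(C)=[C:5]=[O:4]`, C5 is the central carbon and O4 the oxygen, and the methyl and propyl groups stand on the carbon at the other end. In `[CH2:8]=[C:3]=O`, the parent ketene, C8 is the methylene end, C3 the central carbon, and the oxygen is the one that C3 held as a carbonyl group in the ring.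

Each reaction energy is the difference between the separate, relaxed molecules of the two sides: what the product side has, less what the reactant side has; the geometries, the harmonic frequencies and the energies all come from one level, B3LYP-D3(BJ)/def2-SVP in the gas phase; throughout this class one molecule becomes two; each species counts as an ideal gas at 1 atm, 298.15 K. In electronic energy the reaction energy is 31.3 kcal/mol, in free energy 14.2 kcal/mol: this step's correction comes to -17.1 kcal/mol. One molecule ends as two, so vibration has turned into free motion: the entropy term alone comes to -13.6 kcal/mol; the rest of the correction, -3.5 kcal/mol, is zero-point energy and thermal enthalpy. Leaving the class aside and counting all 8,144 computed steps in which one molecule becomes two, none larger than 24 non-hydrogen atoms, around a median of -15.1 kcal/mol, four in five of the corrections lie from -17.1 kcal/mol to -13.3 kcal/mol; where no class is known, take 15.1 kcal/mol off the electronic reaction energy and keep a margin of 2.0 kcal/mol. That margin comes from the steps counted, most of which lose a small molecule, and does not hold for every class: many steps that split a molecule take off about 18 kcal/mol. Among 54 counted steps of this class the median correction is -17.2 kcal/mol; -17.7 kcal/mol to -16.9 kcal/mol holds four in five; this step lies inside that range. The finer rule puts the reaction energy in free energy of a further step of the class at its electronic reaction energy less 17.2 kcal/mol, margin 0.5 kcal/mol, that range's farthest reach from its median; the two margins come from how far the corrections scatter; the error of the level itself is in neither. For this step the count of molecules alone leads to 16.2 kcal/mol, the calculation to 14.2 kcal/mol: a gap of 2.0 kcal/mol, inside the count's margin of 2.0 kcal/mol. By the class's median, 31.3 kcal/mol less 17.2 kcal/mol, the estimate for this step is 14.1 kcal/mol: a gap of 0.1 kcal/mol to the computed 14.2 kcal/mol, inside the class's margin of 0.5 kcal/mol; the nearer estimate is the class's.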